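Two bonds to make and one to break in `CO[B:2](OC)[CH2:5][CH:8]=[CH2:6].C[CH:7]=[O:1]>>CO[B:2](OC)[O:1][C@H:7](C)[CH2:6][CH:8]=[CH2:5]`: C6-C7 forms, B2-O1 forms, C5-B2 breaks. The step drawn here, read from left to right, is an allylboration of an aldehyde. The boron compound, `[CH2:6]=[CH:8][CH2:5][B:2](OC)OC`, has B2 carrying two methoxy groups and the allyl chain, attached through its methylene carbon C5. C5 is joined to C8, and C8 is double-bonded to the terminal methylene carbon C6. The aldehyde, `C[CH:7]=[O:1]`, has C7 double-bonded to O1, and C7 also carries one methyl group and one hydrogen. Both molecules are neutral as drawn, with no formal charge on any atom. Careful with the allyl chain, note to self: the new carbon-carbon bond goes to C6, two bonds along from C5, and C5 is not the carbon that ends up on C7. Three other bonds change order in the same step: C6-C8 drops to a single bond, C8-C5 rises to a double bond, and O1-C7 drops to a single bond. The two methoxy groups and the methyl group on C7 keep their bonds as drawn. At the saddle point the reacting atoms B2, C5, C8, C6, C7 and O1 form a ring of six atoms, in the shape of a boat. In the product, `[CH2:5]=[CH:8][CH2:6][C@@H:7](C)[O:1][B:2](OC)OC`, O1 now links B2 to C7, and B2 bears three oxygens. C7 bears O1, C6, the methyl group and its hydrogen, and is drawn as a stereocentre of one configuration. C5 is now the terminal methylene carbon of the C8-C5 double bond. Geometries from B3LYP-D3(BJ)/def2-SVP; on them electronic energies in the gas phase, barriers from the separated molecules. This step's barrier is 13.7 kcal/mol at B3LYP/def2-SVP and 6.1 kcal/mol at B3LYP-D3(BJ)/def2-SVP: it moves by -7.6 kcal/mol. For that change the class's median is -9.2 kcal/mol over 70 steps computed alike; eight of ten lie between -10.1 kcal/mol and -7.9 kcal/mol; this step lies over the upper end of that span. A next step of this class computed alike: its barrier at B3LYP/def2-SVP plus the class's median, give or take 1.3 kcal/mol, is what to expect at B3LYP-D3(BJ)/def2-SVP: it held in eight of ten or more of these steps. This step's own sum, 4.5 kcal/mol, misses its barrier at B3LYP-D3(BJ)/def2-SVP by 1.6 kcal/mol: more than the allowance; with nothing added the two barriers lie 7.6 kcal/mol apart; this step is one of the 70 steps counted.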